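`Fc1ccc([C:6]#[N+:9][O-:2])cc1.C[C:5](C)=[CH2:7]>>C[C:5]1(C)[O:2][N:9]=[C:6](c2ccc(F)cc2)[CH2:7]1`

`[CH:6]#[N+:9][O-:2].C[C:5](C)=[CH2:7]>>C[C:5]1(C)[O:2][N:9]=[CH:6][CH2:7]1`

The two reactions drawn here belong to one class: read from left to right, each is a 1,3-dipolar cycloaddition of a nitrile oxide to an alkene.

The single change between the two structures is the group on C6: the 4-fluorophenyl member carries there a benzene ring with fluorine opposite the point of attachment, and the hydrogen member carries a hydrogen atom. This group sits directly on C6, an atom that gains a bond in both reactions. In each member the nitrile oxide is the chain C6, N9, O2, with a triple bond between C6 and N9, a formal positive charge on N9 and a formal negative charge on O2. The partner is the same alkene in both: C7 is a terminal methylene, doubly bonded to C5, which bears two methyl groups. Two bonds form, C6-C7 and O2-C5, and no bond is drawn as breaking. C7-C5 drops to a single bond, and C6-N9 drops to a double bond. The products are uncharged five-membered rings running O2, N9, C6, C7, C5. In them the two methyl groups stand on C5, next to the ring oxygen, and C6 retains its 4-fluorophenyl group or hydrogen atom.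

The geometries come from B3LYP-D3(BJ)/def2-SVP for both kinds of energy, the harmonic frequencies from the same level; the level B3LYP-D3(BJ)/def2-SVP and the gas phase apply to every barrier here; a barrier means, for both members, the height above the separated molecules; a gap is called only where it is larger than 1.0 kcal/mol; a zero-point-corrected energy holds the electronic energy and the zero-point energy of the harmonic vibrations. In electronic energy, the 4-fluorophenyl member has a barrier of 8.2 kcal/mol and the hydrogen member one of 9.6 kcal/mol; the gap is 1.4 kcal/mol, and the lower barrier is the 4-fluorophenyl member's. In the zero-point-corrected energy one finds a barrier of 8.9 kcal/mol for the 4-fluorophenyl member and of 10.9 kcal/mol for the hydrogen member; between the two lies a gap of 2.0 kcal/mol, the 4-fluorophenyl member being the lower. The barriers move by +0.7 kcal/mol for the 4-fluorophenyl member and by +1.3 kcal/mol for the hydrogen member between electronic energy and the zero-point-corrected energy; the hydrogen member's barrier less the 4-fluorophenyl member's makes a gap of +1.4 kcal/mol before the change and of +2.0 kcal/mol after, a move of 0.6 kcal/mol. With 781 pairs of 884 reactions of this class counted, the same change of the kind of energy moves a barrier by 0.8 kcal/mol in the median and a pair's gap by 0.2 kcal/mol, sizes without sign; eight of ten gaps move by 0.4 kcal/mol or less; the order that is called in electronic energy, in 445 pairs, stands in the zero-point-corrected energy in 422, is turned round in none and is too close to call in 23; the count takes in this pair too. As for a further pair of this class, the gap in the zero-point-corrected energy is usually found within 0.4 kcal/mol of the gap in electronic energy; against a gap's 0.2 kcal/mol, a barrier's own median move is 0.8 kcal/mol: twice as much or more; these numbers leave aside how near the harmonic treatment comes to the truth. Worked on this pair: a move of 0.6 kcal/mol, beyond the allowance of 0.4 kcal/mol; the pair's order holds: the 4-fluorophenyl member has the lower barrier in electronic energy and in the zero-point-corrected energy.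

How often such an estimate holds was counted on some computed cases of the class; for further cases it may hold less often.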